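Student: What does the transition state look like when this alkyne and this azide combine, and what does it cost?

Tutor: Which of the new bonds is the longer at the saddle point? Take the reaction as drawn: `C1CCC(c2nc3c(n(C[C:2]#[CH:4])c(=O)[nH]c3[nH]2)=O)CC1.C([N:3]=[N+:6]=[N-:5])c1ccc(cc1)F>>c1(C2CCCCC2)[nH]c2[nH]c(=O)n(c(c2n1)=O)C[c:2]1[cH:4][n:3](Cc2ccc(cc2)F)[n:6][n:5]1`

This is a cycloaddition of an azide to a terminal alkyne that gives the 1,4-triazole.

Begin with the substrate on the left. Its chain holds the triple bond C4-C2: C4 carries a hydrogen, and C2 carries a methylene group bound to a ring nitrogen. That nitrogen belongs to a fused bicyclic system with two carbonyl groups and a cyclohexyl group. The fluorobenzyl azide has a chain of three nitrogens: N3 carries the benzylic methylene group, N6 has the formal positive charge, and N5 has the formal negative charge and carries no other group.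

Now compare the two sides of the arrow. C4-N3 forms, and C2-N5 forms. The drawing shows no bond that breaks. The product holds a new five-membered ring, and the substrate and the azide are joined through it.

That leaves some open questions. C4 and C2 carry different groups, and N3 and N5 differ too: do the new bonds have the same length at the transition state? How do the triple bond and the nitrogen chain look in that same picture? And how high is the barrier? OrbMol v2 (a neural network potential) gave both energies and geometries. The potential was built to copy ωB97M-V with def2-TZVPD. A small network trained on similar steps at the potential's target DFT level corrected geometries and energies alike.

Look at the distances. C2-N5 at the saddle, 2.23 Å, is longer than C4-N3, 2.10 Å. Beside these stand a C4-N3 distance of 1.35 Å at the path's product end and a C2-N5 distance of 1.36 Å in the path's last minimum.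

Charges and Wiberg bond orders stem from GFN2-xTB. How far has each bond changed at the saddle point? The new bonds show a C4-N3 bond order of 0.27 in the transition structure and a C2-N5 bond order of 0.24. The bond drawn as triple in the reactant has a C4-C2 bond order of 2.59. The nitrogen chain has an N3-N6 bond order of 1.46 and an N6-N5 bond order of 2.11.

What remains is the energy. The zero is the complex of the two partners, with gas-phase electronic energy. The calculation returns an activation barrier of 32.5 kcal/mol. For the step as a whole it has a -64.0 kcal/mol reaction energy between the minima at either end. One conformer and arrangement of the partners was followed, and a lower one is not ruled out.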